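Question: how high is the barrier of the addition of `N#CC[N:9]=[N+:2]=[N-:4]` to `[CH2:1]=[CH:7]C1CCC1` at each of six levels of theory, when one set of structures serves them all?

At the saddle point the reacting atoms N9, N2, N4, C1 and C7 form a ring of five atoms. The labelled reaction is `N#CC[N:9]=[N+:2]=[N-:4].C1CC([CH:7]=[CH2:1])C1>>N#CC[N:9]1[N:2]=[N:4][CH2:1][C@H:7]1C1CCC1`. The azide carries a cyanomethyl group on N9, and N4 is its free end. The alkene carries a cyclobutyl group on C7, and C1 is its methylene end. Two bonds form: N9-C7 is a new bond, and N4-C1 is a new bond as well. Within the alkene, C7-C1 drops to a single bond. Within the azide, N9-N2 drops to a single bond. The product `N#CCN1N=NC[C@H]1C1CCC1` thus has the cyanomethyl group and the cyclobutyl group on neighbouring ring atoms.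

The saddle point and the minima on both sides were optimised at B3LYP-D3(BJ)/def2-SVP; every other level is a single point on those structures. What is open is this: how high does the saddle point stand above the two separated molecules, how much energy does the ring closure set free, and by how much does the barrier differ from level to level?

On the convention: what follows is electronic energy at B3LYP-D3(BJ)/def2-SVP in the gas phase wherever nothing else is named, with each barrier counted from the separated molecules. The geometry's own level yields a 10.1 kcal/mol barrier in electronic energy above the separated molecules at B3LYP-D3(BJ)/def2-SVP in the gas phase. For the whole step it yields a -32.9 kcal/mol reaction energy in electronic energy between the separate, relaxed molecules of the two sides at B3LYP-D3(BJ)/def2-SVP in the gas phase.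

Now the other levels, taken by name. With the other small basis set the result is an 8.3 kcal/mol barrier in electronic energy above the separated molecules at B3LYP-D3(BJ)/6-31G(d)//B3LYP-D3(BJ)/def2-SVP in the gas phase. As for the shift, set against B3LYP-D3(BJ)/def2-SVP, B3LYP-D3(BJ)/6-31G(d)//B3LYP-D3(BJ)/def2-SVP lowers the barrier, counted from the separated molecules, by 1.7 kcal/mol, both in electronic energy in the gas phase. The third level in the series has a 13.4 kcal/mol barrier in electronic energy above the separated molecules at PBE0-D3(BJ)/def2-TZVP//B3LYP-D3(BJ)/def2-SVP in the gas phase. The fourth has a 15.0 kcal/mol barrier in electronic energy above the separated molecules at ωB97X-D/6-311+G(d,p)//B3LYP-D3(BJ)/def2-SVP in the gas phase.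

The remaining two levels share a name and differ in basis set. One of them comes out with a 13.7 kcal/mol barrier in electronic energy above the separated molecules at M06-2X/6-31G(d)//B3LYP-D3(BJ)/def2-SVP in the gas phase. Its companion shows a 19.1 kcal/mol barrier in electronic energy above the separated molecules at M06-2X/def2-TZVP//B3LYP-D3(BJ)/def2-SVP in the gas phase. For that last level, set against B3LYP-D3(BJ)/def2-SVP, M06-2X/def2-TZVP//B3LYP-D3(BJ)/def2-SVP raises the barrier, counted from the separated molecules, by 9.0 kcal/mol, both in electronic energy in the gas phase.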